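`CC[C:1]#[N+:4][CH2-:2].Fc1ccc([C:9]#[CH:7])cc1`

On the nitrile ylide `CC[C:1]#[N+:4][CH2-:2]` an ethyl group sits on C1, N4 stands in the middle of the three-atom chain, and C2 is a bare methylene end. The alkyne partner has a hydrogen on C7 and one group on C9. In `Fc1ccc([C:9]#[CH:7])cc1` that group is 4-fluorophenyl, joined through a ring carbon, with the fluorine on the ring carbon opposite. In `CC(C)[C:9]#[CH:7]` it is isopropyl, joined through a saturated carbon. The two reactions differ in this group alone. The step is drawn as `CC[C:1]#[N+:4][CH2-:2].Fc1ccc([C:9]#[CH:7])cc1>>CC[C:1]1=[N:4][CH2:2][CH:7]=[C:9]1c1ccc(F)cc1`, and C1-C9 and C2-C7 form in it. The product `CCC1=NCC=C1c1ccc(F)cc1` holds a five-membered ring. The varied group therefore stands on an atom that gains a bond.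

The forecaster reasoned that the ylide would act as the electron donor and that negative charge would gather at C9. An aryl ring on C9 should lower the empty orbital of the alkyne and spread that charge over the ring. The forecaster judged that the flat ring would add little hindrance. An isopropyl group should raise that orbital and should offer no delocalization. It should also stand in the way of the bond forming at C9. The forecaster argued that both effects would point the same way. It concluded that the 4-fluorophenyl member would have the lower barrier. It also guessed a size for the gap.

What follows is electronic energy at ωB97M-V/def2-TZVP on geometries from B3LYP-D3(BJ)/def2-SVP in the gas phase, with each barrier counted from the separated molecules, wherever nothing else is named. The blind forecast that the 4-fluorophenyl member would have the lower barrier holds: the barrier in electronic energy above the separated molecules at ωB97M-V/def2-TZVP//B3LYP-D3(BJ)/def2-SVP in the gas phase for the isopropyl member, 8.2 kcal/mol, is higher than that for the 4-fluorophenyl member, 7.0 kcal/mol. Concerning the size of the gap, the blind forecast of 3.5 kcal/mol for the gap by which the 4-fluorophenyl member would lie below the other, both barriers taken in electronic energy above the separated molecules at ωB97M-V/def2-TZVP//B3LYP-D3(BJ)/def2-SVP in the gas phase, came out 2.3 kcal/mol too large. In the calculation, the barrier in electronic energy above the separated molecules at ωB97M-V/def2-TZVP//B3LYP-D3(BJ)/def2-SVP in the gas phase of the 4-fluorophenyl member lies 1.2 kcal/mol below that of the isopropyl member.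

For the two transition states, by bond order is meant the Wiberg bond order in the IAO basis, by charge the IAO charge, at B3LYP-D3(BJ)/def2-SVP. The transition state is early in both members. The bonds to ask about are C1-C9, at the changed atom, and then C2-C7. C1-C9 at the transition state of the 4-fluorophenyl member, 2.48 Å, and C2-C7, 2.49 Å, are about the same. C2-C7 and C1-C9 are about equally far along at the transition state of the isopropyl member. The two members are about the same in the C1-C9 distance, the C2-C7 distance and the charge on C9, all at the transition state.

Three reacting carbons remain to compare. At the methylene end, the charge on C2 at the transition state of the 4-fluorophenyl member, -0.27 e, is more negative than that at the transition state of the isopropyl member, -0.24 e. For the carbon bearing the ethyl group, the charge on C1 at the transition state of the 4-fluorophenyl member, 0.06 e, is more positive than that at the transition state of the isopropyl member, 0.03 e. On the alkyne carbon that carries the hydrogen, the charge on C7 at the transition state of the 4-fluorophenyl member, -0.24 e, is more positive than that at the transition state of the isopropyl member, -0.28 e.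

Where the step ends, the reaction energy in electronic energy between the separate, relaxed molecules of the two sides at ωB97M-V/def2-TZVP//B3LYP-D3(BJ)/def2-SVP in the gas phase for the isopropyl member, -95.9 kcal/mol, and that for the 4-fluorophenyl member, -95.8 kcal/mol, are about the same. The barrier in electronic energy above the separated molecules at B3LYP-D3(BJ)/def2-SVP in the gas phase for the 4-fluorophenyl member, 4.2 kcal/mol, is lower than that for the isopropyl member, 5.8 kcal/mol.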